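Which bonds have to be made here, which have to be undone, and between which labelled atoms? Begin with the reaction as drawn: `C[CH:9]=[C:1]=O.CC(C)(C)[CH:4]=[C:7]=O>>CC(C)(C)[C@H:4]1[C:1](=O)[C@H:9](C)[C:7]1=O`. The step drawn here, read from left to right, is a [2+2] cycloaddition of two ketenes to a cyclobutane-1,3-dione.

You have two molecules on the left, and each is a ketene: a carbon-carbon double bond and a carbon-oxygen double bond meeting at a shared carbon. In methylketene the shared carbon is C1, and the other end of the carbon-carbon double bond is C9. In tert-butylketene the shared carbon is C7, and the other end is C4.

What has to be made? C9-C7 forms, and C1-C4 forms. Each new bond joins the substituted end of one ketene to the carbonyl carbon of the other. What has to be undone? C9-C1 drops to a single bond, and C4-C7 drops to a single bond. Nothing breaks outright: all four carbons stay bonded to the neighbours they started with, and both carbon-oxygen double bonds are still double bonds in the product as drawn.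

Walk round the product and you go from C4 to C1, on to C9, on to C7 and back to C4. The product has a ring of four carbon atoms, with its two ketone groups across the ring from each other.

What does each reacting atom carry? C9 bears a methyl group and one hydrogen, on both sides of the arrow. C4 bears a tert-butyl group and one hydrogen, again on both sides. C1 and C7 bear their oxygen atoms and no other group, and in the product each of them stands between C4 and C9. Now look at the new bonds one at a time. C9-C7 has the methyl-bearing carbon at one end and a carbonyl carbon at the other. C1-C4 has a carbonyl carbon at one end and the tert-butyl-bearing carbon at the other. In the product, C4 and C9 are each drawn with a defined configuration.

So how far has each of these two bonds come at the saddle point, and where does that place this step among the others of its class?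

A bond's progress is the share made of its change in Wiberg bond order from end to end of the path; the energies, electronic, in the gas phase, at B3LYP-D3(BJ)/def2-SVP, count from the complex of the two partners. The step has a barrier of 20.1 kcal/mol and a reaction energy of -26.0 kcal/mol. The saddle point has C9-C7 at 1.71 Å (bond order 0.66) and C1-C4 at 2.69 Å (bond order 0.14). The 68 steps of its class, computed alike, have a median of 39% for how far the two forming bonds have come at the saddle point, and eight of ten lie between 29% and 47%; here it is 43% on the mean: this step lies inside that span. Cut in two at their median reaction energy, -27.8 kcal/mol, these steps part so: the more downhill half has its saddle points at a median of 33%, the other half at 43%: in this class the bonds have come less far at the saddle points of the more downhill steps; this step is of the less downhill half. Its class beside two others computed alike, in the order of their median reaction energies; each gives that median and the median of how far the bonds have come at the saddle points: a diimide reduction of an alkene, 222 steps: -71.4 kcal/mol, 21%; this step's class, 68 steps: -27.8 kcal/mol, 39%; a Cope rearrangement, 509 steps: -2.0 kcal/mol, 49%. Of every 100 steps of this step's class 99 have the bond in C9-C7's place further along at the saddle point, 1 the one in C1-C4's place, and in 0 the two are level or no call can be made; in this step C9-C7 is the further along. Within 10 points of the median of this step's class: there lie eight of ten or more of its steps, and so much a next step of the class has to allow for; less far the more downhill that next step is.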